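`CC(=O)N[C:4]([CH2:8][O:1][CH:5]=[CH2:2])=[CH2:3]`

Two bonds carry this step: C2-C3 has to form and O1-C8 has to break. C2 is the end carbon of the vinyl group on O1. C3 is the end carbon of the double bond at C4, and C4 also carries the nitrogen of the acetamide group. The two alkene ends are tied to each other through C4, C8, O1 and C5. The rest of the bonding has to shift with them: C5-O1 rises to a double bond, C8-C4 rises to a double bond, C2-C5 drops to a single bond and C4-C3 drops to a single bond. On the page, `C=COCC(=C)NC(C)=O` becomes `C=C(CCC=O)NC(C)=O`.

The step drawn here, read from left to right, is a Claisen-type [3,3]-sigmatropic rearrangement of an allyl vinyl or allyl aryl ether, sulfide or amine.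

At the saddle point the reacting atoms form a ring of six atoms, in a boat shape. That saddle point and the minima on both sides were optimised at B3LYP-D3(BJ)/def2-SVP in the gas phase. Every other level here is a single point on those structures. Anyone planning around this step has two plain questions. How high is the barrier at each level, and by how much does the number differ from one level to the next?

What follows is electronic energy at B3LYP-D3(BJ)/def2-SVP in the gas phase wherever nothing else is named, with each barrier counted from the reactant at its lowest located minimum.

The shifts come first, one level at a time. Set against B3LYP-D3(BJ)/def2-SVP, B3LYP/6-31G(d)//B3LYP-D3(BJ)/def2-SVP moves the barrier, counted from the reactant at its lowest located minimum, by 0.8 kcal/mol, which counts as about the same, both in electronic energy in the gas phase. Next comes a level with the basis set of the geometry's own level: set against B3LYP-D3(BJ)/def2-SVP, B3LYP/def2-SVP//B3LYP-D3(BJ)/def2-SVP raises the barrier, counted from the reactant at its lowest located minimum, by 2.2 kcal/mol, both in electronic energy in the gas phase. Now a level with a different name altogether. Set against B3LYP-D3(BJ)/def2-SVP, M06-2X/6-311+G(d,p)//B3LYP-D3(BJ)/def2-SVP raises the barrier, counted from the reactant at its lowest located minimum, by 5.6 kcal/mol, both in electronic energy in the gas phase. The remaining two levels share a name and differ in basis set. Set against B3LYP-D3(BJ)/def2-SVP, ωB97X-D/def2-SVP//B3LYP-D3(BJ)/def2-SVP raises the barrier, counted from the reactant at its lowest located minimum, by 7.1 kcal/mol, both in electronic energy in the gas phase. Set against B3LYP-D3(BJ)/def2-SVP, ωB97X-D/def2-TZVP//B3LYP-D3(BJ)/def2-SVP raises the barrier, counted from the reactant at its lowest located minimum, by 5.0 kcal/mol, both in electronic energy in the gas phase.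

What are the barriers themselves? Starting from the geometry's own level and taking the others in the same order, keeping the structures of the saddle point and of the minima on both sides as B3LYP-D3(BJ)/def2-SVP gave them, the barrier in electronic energy above the reactant at its lowest located minimum in the gas phase is 33.4 kcal/mol at B3LYP-D3(BJ)/def2-SVP, 34.2 kcal/mol at B3LYP/6-31G(d), 35.6 kcal/mol at B3LYP/def2-SVP, 39.0 kcal/mol at M06-2X/6-311+G(d,p), 40.5 kcal/mol at ωB97X-D/def2-SVP and 38.4 kcal/mol at ωB97X-D/def2-TZVP.

Now the two ends of the step, the product set against the reactant, with the saddle point left aside. The geometry's own level comes to a -20.0 kcal/mol reaction energy in electronic energy between the separate, relaxed molecules of the two sides at B3LYP-D3(BJ)/def2-SVP in the gas phase. The next two levels in the order show a -20.3 kcal/mol reaction energy in electronic energy between the separate, relaxed molecules of the two sides at B3LYP/6-31G(d)//B3LYP-D3(BJ)/def2-SVP in the gas phase and a -19.7 kcal/mol reaction energy in electronic energy between the separate, relaxed molecules of the two sides at B3LYP/def2-SVP//B3LYP-D3(BJ)/def2-SVP in the gas phase. The level after them shows a -18.1 kcal/mol reaction energy in electronic energy between the separate, relaxed molecules of the two sides at M06-2X/6-311+G(d,p)//B3LYP-D3(BJ)/def2-SVP in the gas phase. The remaining pair shows a -21.3 kcal/mol reaction energy in electronic energy between the separate, relaxed molecules of the two sides at ωB97X-D/def2-SVP//B3LYP-D3(BJ)/def2-SVP in the gas phase and a -20.5 kcal/mol reaction energy in electronic energy between the separate, relaxed molecules of the two sides at ωB97X-D/def2-TZVP//B3LYP-D3(BJ)/def2-SVP in the gas phase.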